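`O=[C:6](O)[NH2:5].N[N:1]=[C:8]=O`

I start with the ring. Four atoms carry every change: N1, C8, N5 and C6, and at the saddle point they close a ring of four atoms. I write the step out as `O=[C:6](O)[NH2:5].N[N:1]=[C:8]=O>>N[N:1]([C:8](=O)[NH2:5])[C:6](=O)O`.

One molecule is `O=[C:6](O)[NH2:5]`. Here C6 holds an oxygen atom by a double bond, a hydroxyl group and the amino nitrogen N5. The other molecule is `N[N:1]=[C:8]=O`. Here N1 carries an amino group and is joined by a double bond to C8, and C8 has a double bond to oxygen as well.

Now I go round the ring. N5-C8 forms. C6-N1 forms. C6-N5 breaks. N1-C8 drops to a single bond. I check this against the product `N[N:1]([C:8](=O)[NH2:5])[C:6](=O)O`. N1 now holds three neighbours: its own amino group, C8 and C6. C8 keeps its oxygen and has taken up N5. C6 keeps its oxygen and its hydroxyl group. The amino group has moved from C6 to C8, and N1 has taken its place on C6. The count is right: two new bonds, one bond lost.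

So much for the drawing. The structures say nothing about height. How high does this ring of four lie above the two free molecules? And how much does that height move when the level changes while the geometries stay as they are?

I fix the convention: barriers are counted from the separated molecules; unless something else is named they are given in electronic energy, in the gas phase, at B3LYP-D3(BJ)/def2-SVP. That level is also the one at which the saddle point and the minima on both sides were optimised. There the calculation gives a barrier of 26.2 kcal/mol in electronic energy above the separated molecules at B3LYP-D3(BJ)/def2-SVP in the gas phase.

Next I take the other levels, one functional after another. With the same functional and basis set, the calculation gives a barrier of 30.7 kcal/mol in electronic energy above the separated molecules at B3LYP/def2-SVP//B3LYP-D3(BJ)/def2-SVP in the gas phase. The next functional gives a barrier of 29.4 kcal/mol in electronic energy above the separated molecules at M06-2X/def2-TZVP//B3LYP-D3(BJ)/def2-SVP in the gas phase. The third gives a barrier of 28.2 kcal/mol in electronic energy above the separated molecules at ωB97M-V/def2-TZVP//B3LYP-D3(BJ)/def2-SVP in the gas phase.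

Now the shifts against the geometry's own level, in the same order. By the calculation, going from B3LYP-D3(BJ)/def2-SVP to B3LYP/def2-SVP//B3LYP-D3(BJ)/def2-SVP, in electronic energy in the gas phase, raises the barrier, counted from the separated molecules, by 4.5 kcal/mol. Next, going from B3LYP-D3(BJ)/def2-SVP to M06-2X/def2-TZVP//B3LYP-D3(BJ)/def2-SVP, in electronic energy in the gas phase, raises the barrier, counted from the separated molecules, by 3.3 kcal/mol. For the third functional, going from B3LYP-D3(BJ)/def2-SVP to ωB97M-V/def2-TZVP//B3LYP-D3(BJ)/def2-SVP, in electronic energy in the gas phase, raises the barrier, counted from the separated molecules, by 2.1 kcal/mol.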